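Start with what the drawing itself can vouch for. The step is drawn as `C[C:2]1=[C:9](Cc2ccccc2)[CH2:1]C[CH2:8]1>>C[C:2]1=[CH:8]C[CH:1]=[C:9]1Cc1ccccc1.[H][H]`. The reactant is a five-membered ring, and each reacting carbon has a substituted ring carbon beside it. C1 carries H1 and is bonded to C9, which bears the benzyl group. C8 carries H8 and is bonded to C2, which bears the methyl group. C9 and C2 share the ring's double bond, and a methylene carbon links C1 to C8.

As drawn, from left to right, this step is a loss of dihydrogen from a five-membered ring (a 1,4-elimination across the ring).

Which bonds have to change? H1-C1 breaks and C8-H8 breaks, while H1-H8 forms. Reading the product ring as drawn, C1-C9 rises to a double bond, C2-C8 rises to a double bond, and C9-C2 drops to a single bond.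

What has to be known before an energy means anything? The geometry's origin, for one: the saddle point and the minima on both sides were optimised at B3LYP-D3(BJ)/def2-SVP, and M06-2X/def2-TZVP and ωB97X-D/def2-TZVP are single points on those geometries. Two questions stay open. How high is the saddle point? And how much does that figure depend on the level that is asked?

Unless something else is named, an energy here is an electronic energy at B3LYP-D3(BJ)/def2-SVP in the gas phase and a barrier is counted from the reactant at its lowest located minimum. On that footing the calculation arrives at a barrier that comes to 60.9 kcal/mol above the reactant at its lowest located minimum, in electronic energy at B3LYP-D3(BJ)/def2-SVP in the gas phase. What does a second level make of the same structures? It yields a barrier that comes to 65.6 kcal/mol above the reactant at its lowest located minimum, in electronic energy at M06-2X/def2-TZVP//B3LYP-D3(BJ)/def2-SVP in the gas phase. And the third level? Its answer is a barrier that comes to 66.4 kcal/mol above the reactant at its lowest located minimum, in electronic energy at ωB97X-D/def2-TZVP//B3LYP-D3(BJ)/def2-SVP in the gas phase.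

What about the two ends of the step, with the hydrogen molecule gone as a separate species? The geometry's own level assigns a reaction energy of 32.3 kcal/mol between the separate, relaxed molecules of the two sides, in electronic energy at B3LYP-D3(BJ)/def2-SVP in the gas phase. The second level assigns a reaction energy of 31.1 kcal/mol between the separate, relaxed molecules of the two sides, in electronic energy at M06-2X/def2-TZVP//B3LYP-D3(BJ)/def2-SVP in the gas phase. The third assigns a reaction energy of 33.6 kcal/mol between the separate, relaxed molecules of the two sides, in electronic energy at ωB97X-D/def2-TZVP//B3LYP-D3(BJ)/def2-SVP in the gas phase.

How large is the difference in the barrier, level by level? With B3LYP-D3(BJ)/def2-SVP as the reference, M06-2X/def2-TZVP//B3LYP-D3(BJ)/def2-SVP gives a barrier, counted from the reactant at its lowest located minimum, that is 4.7 kcal/mol higher, in electronic energy in the gas phase. Then, with B3LYP-D3(BJ)/def2-SVP as the reference, ωB97X-D/def2-TZVP//B3LYP-D3(BJ)/def2-SVP gives a barrier, counted from the reactant at its lowest located minimum, that is 5.5 kcal/mol higher, in electronic energy in the gas phase.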